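A forecaster working blind had the structures, the bonds that change, the level, the medium and the question in front of it. It had no length, no energy, no bond order and no orbital energy from any calculation. The step as drawn is `C[N:4]=[N+:9]=[N-:5].CN(C)/[CH:7]=[CH:1]/C#N>>CN(C)[C@H:7]1[N:4](C)[N:9]=[N:5][C@@H:1]1C#N`. The step drawn here, read from left to right, is a 1,3-dipolar cycloaddition of an azide to an alkene. Of the two molecules, partner A is `C[N:4]=[N+:9]=[N-:5]`, which bears N4, N5 and N9, and partner B is `CN(C)/[CH:7]=[CH:1]/C#N`, which bears C1 and C7.

In partner A the methyl group stands on N4, and N9 stands between N4 and the terminal atom N5. In partner B, C7 carries the dimethylamino group, C1 carries the cyano group, and a double bond joins C7 to C1. The drawing needs two new bonds, N4-C7 and N5-C1, and these close a five-membered ring of N4, N9, N5, C1 and C7. In the same step C7-C1 drops to a single bond, and N4-N9 drops to a single bond as well.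

The forecaster reasoned that the dimethylamino group would push electron density onto C1. It reasoned that the cyano group would withdraw density from the alkene. It thought that N4 would be the nucleophilic end of the azide and that N5 would be the electrophilic end. One would then expect C1 and N5 to be well matched and to meet at a short contact. The forecaster mistakenly judged that N4-C7 would join two electron-rich centres, when C7 is in fact the electron-poor end of the alkene. On the forecaster's premise, that bond should stay clearly longer at the transition state. The forecaster reasoned that the polarized alkene would bring the barrier down from that of an unactivated alkene. It thought that an azide would remain a sluggish reactant all the same, and it guessed a figure for the barrier from that balance. The forecaster assumed that the step would be strongly exothermic. It concluded that the transition state should come early, with the forming bonds still long.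

What does the calculation make of the path? The path has a single stage, and the calculation locates a transition state with a single imaginary frequency of 364i cm-1. How far apart are the reacting atoms at that point? The optimised structure has N4-C7 at 2.18 Å at the transition state. The forecast of 2.40 Å for N4-C7 is 0.22 Å longer than the calculated value. The other new contact is N5-C1 at 1.98 Å. The forecast of 2.02 Å for N5-C1 is 0.04 Å longer than the calculated value and counts as a hit. For comparison, the finished ring has N4-C7 at 1.48 Å at the product end of the path and N5-C1 at 1.50 Å.

The next question concerns the energy of the step. For all that comes, here the level is ωB97M-V/def2-TZVP//B3LYP-D3(BJ)/def2-SVP in the gas phase, energies are told in electronic energy and a barrier is measured from the separated molecules, save where something else is named. Between the two ends of the step lies a -19.8 kcal/mol reaction energy at ωB97M-V/def2-TZVP//B3LYP-D3(BJ)/def2-SVP in the gas phase, in electronic energy, between the separate, relaxed molecules of the two sides. And how high is the climb to the transition state? The computed path has a barrier of 20.3 kcal/mol at ωB97M-V/def2-TZVP//B3LYP-D3(BJ)/def2-SVP in the gas phase, in electronic energy, above the separated molecules. The blind forecast of 15.0 kcal/mol for the barrier in electronic energy above the separated molecules at ωB97M-V/def2-TZVP//B3LYP-D3(BJ)/def2-SVP in the gas phase lies 5.3 kcal/mol under the calculated value.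

What do the frontier orbitals of the separate molecules look like? Partner B brings the HOMO of partner B at -5.9 eV at B3LYP-D3(BJ)/def2-SVP, and partner A brings the LUMO of partner A at -0.8 eV at B3LYP-D3(BJ)/def2-SVP. The gap from the HOMO of partner A to the LUMO of partner B at B3LYP-D3(BJ)/def2-SVP, 6.6 eV, is larger than the gap from the HOMO of partner B to the LUMO of partner A at B3LYP-D3(BJ)/def2-SVP, 5.1 eV.

How far have the bonds travelled at the transition state? For this question, the bond orders are of Wiberg's kind, in the IAO basis and the charges are IAO charges, at B3LYP-D3(BJ)/def2-SVP. The two new bonds appear as N4-C7 with a bond order of 0.29 at the transition state and N5-C1 with a bond order of 0.48. Alongside them stand N4-N9 with a bond order of 1.41, C7-C1 with a bond order of 1.27 and N9-N5 with a bond order of 1.95. In terms of progress, N4-C7 has covered 32% of the way to its product bond order. Likewise, N5-C1 has covered 50% of the way to its product bond order. The motion across the saddle point divides in its own way: of the stretching of the two forming bonds in the imaginary mode, N5-C1 makes up 72%. The two forming bonds have made 41% of their change in bond order on average at the transition state. The blind forecast that the transition state would be early does not hold: the saddle point is central.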